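`c1cc([C:5]#[N+:4][S-:8])ccc1C1CC1.Cl[C:9]#[CH:6]`

A benzene ring sits on C5 of the nitrile sulfide `c1cc([C:5]#[N+:4][S-:8])ccc1C1CC1`, and a cyclopropyl group stands on that ring para to C5. C5 is triply bonded to N4, which carries a formal positive charge and is joined to S8, the atom with the formal negative charge. The alkyne `Cl[C:9]#[CH:6]` is chloroacetylene: a chlorine sits on C9, a hydrogen sits on C6, and a triple bond joins the two carbons. The reaction as drawn is `c1cc([C:5]#[N+:4][S-:8])ccc1C1CC1.Cl[C:9]#[CH:6]>>Cl[c:9]1[s:8][n:4][c:5](-c2ccc(C3CC3)cc2)[cH:6]1`. The step drawn here, read from left to right, is a 1,3-dipolar cycloaddition of a nitrile sulfide to an alkyne. Two bonds form, C5-C6 and S8-C9. Each end of the chain of C5, N4 and S8 meets a different end of the alkyne: the aryl-bearing C5 bonds to the hydrogen-bearing C6, and S8 bonds to the chlorine-bearing C9. The product `Cl[c:9]1[s:8][n:4][c:5](-c2ccc(C3CC3)cc2)[cH:6]1` is an isothiazole, a five-membered ring made of S8, N4, C5, C6 and C9, and it carries no formal charge on N4 or S8. C5-N4, drawn triple in the nitrile sulfide, is a ring bond in the product, and so is C6-C9, drawn triple in the alkyne. In the ring, C9 bears its chlorine beside S8, C5 bears its aryl group beside N4, and C6 stands between them with its hydrogen. All barriers rest on electronic energies from B3LYP-D3(BJ)/def2-SVP; each barrier stands above the separated molecules; the geometries are those optimised in the gas phase, and a solvent model enters by single-point energies on them. This step has a barrier of 8.6 kcal/mol in the gas phase and one of 9.8 kcal/mol in a conductor-like polarizable continuum model of toluene: the change of medium shifts the barrier by +1.2 kcal/mol. Looking at all 413 counted steps of this class, the median of the shifts is +1.3 kcal/mol, and +1.0 kcal/mol to +2.0 kcal/mol is the span of eight in ten; this step belongs to those counted and lies within that span. If a further step of this class is in question, add 1.3 kcal/mol to its barrier in the gas phase to estimate the one in the conductor-like model of toluene; the margin on that is 0.7 kcal/mol, the farthest that the span runs from its median; that margin is on the change of medium alone; at 0.7 kcal/mol the margin is over half of the median's 1.3 kcal/mol: the rule says which way the barrier shifts rather than how far. Carried out on this step, the rule gives 8.6 kcal/mol plus 1.3 kcal/mol, that is 9.9 kcal/mol, while the conductor-like model of toluene gives 9.8 kcal/mol, and that leaves 0.1 kcal/mol, inside the margin; without the 1.3 kcal/mol of the rule the gap is 1.2 kcal/mol.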